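In the reaction `C/[N:3]=[C:7](\C)[O:2][c:1]1cccc(C(=O)C(F)(F)F)c1>>C[N:3]([C:7](C)=[O:2])[c:1]1cccc(C(=O)C(F)(F)F)c1`, O2 on the left joins the ring carbon C1 to C7. C7 carries a methyl group and a double bond to N3, and N3 carries a second methyl group. The ring bears a trifluoroacetyl group meta to C1. On the right, N3 is bonded to C1, C7 and its methyl group, and C7 bears its methyl group and a double bond to O2. So C1-N3 forms and C1-O2 breaks, and O2-C7 rises to a double bond as C7-N3 drops to a single bond. The step drawn here, read from left to right, is a Chapman rearrangement.

From these structures one would expect the lone pair of N3 to attack C1 through a four-membered arrangement. The forecaster reasoned that such a four-centred aryl shift would be intrinsically costly. It thought that the ring would bend and that N3 would approach at a poor angle. The forecaster argued that the trifluoroacetyl group would stabilize negative charge on the ring by inductive withdrawal alone. It expected a moderate lowering of the barrier from this group. The forecaster judged that the amide on the right would be considerably more stable than the reactant. It reasoned that the delocalized nitrogen lone pair and the conjugation of that nitrogen with the ring would supply the gain. It expected a downhill step.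

Barriers are counted from the reactant at its lowest located minimum; unless something else is named they are given in electronic energy, in the gas phase, at ωB97M-V/def2-TZVP//B3LYP-D3(BJ)/def2-SVP. The calculation gives a barrier of 38.1 kcal/mol in electronic energy above the reactant at its lowest located minimum at ωB97M-V/def2-TZVP//B3LYP-D3(BJ)/def2-SVP in the gas phase. The blind forecast of 38.0 kcal/mol for the barrier in electronic energy above the reactant at its lowest located minimum at ωB97M-V/def2-TZVP//B3LYP-D3(BJ)/def2-SVP in the gas phase lies 0.1 kcal/mol under the calculated value and counts as a hit.

Zero-point energy enters next, and the step shows a barrier of 36.6 kcal/mol in electronic energy with zero-point energy above the reactant at its lowest located minimum at ωB97M-V/def2-TZVP//B3LYP-D3(BJ)/def2-SVP in the gas phase. The enthalpy of activation is the enthalpy difference between the saddle point and the reactant: the electronic difference with zero-point and thermal energy included, plus the pressure-volume term. For this quantity the step has a barrier of 36.4 kcal/mol in enthalpy above the reactant at its lowest located minimum at ωB97M-V/def2-TZVP//B3LYP-D3(BJ)/def2-SVP in the gas phase. Free energy comes after it, with a barrier of 37.6 kcal/mol in free energy (harmonic, 1 atm) above the reactant at its lowest located minimum at ωB97M-V/def2-TZVP//B3LYP-D3(BJ)/def2-SVP in the gas phase. The treatment of the low modes is the next choice, and it yields a barrier of 36.9 kcal/mol in free energy (low modes after Grimme, 1 atm) above the reactant at its lowest located minimum at ωB97M-V/def2-TZVP//B3LYP-D3(BJ)/def2-SVP in the gas phase. The standard state is the last choice, and the step then stands at a barrier of 36.9 kcal/mol in free energy (low modes after Grimme, 1 M) above the reactant at its lowest located minimum at ωB97M-V/def2-TZVP//B3LYP-D3(BJ)/def2-SVP in the gas phase.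

The step ends with a -17.9 kcal/mol reaction energy in electronic energy between the minima at the two ends of the path at ωB97M-V/def2-TZVP//B3LYP-D3(BJ)/def2-SVP in the gas phase. The calculation also has a -19.3 kcal/mol reaction energy in electronic energy between the minima at the two ends of the path at B3LYP-D3(BJ)/def2-SVP in the gas phase. Next comes a -19.0 kcal/mol reaction energy in electronic energy between the separate, relaxed molecules of the two sides at ωB97M-V/def2-TZVP//B3LYP-D3(BJ)/def2-SVP in the gas phase. The blind forecast of -17.0 kcal/mol for the reaction energy in electronic energy between the separate, relaxed molecules of the two sides at ωB97M-V/def2-TZVP//B3LYP-D3(BJ)/def2-SVP in the gas phase lies 2.0 kcal/mol over the calculated value and counts as a hit.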